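Which bonds change, and between which labelled atoms, in the reaction `Cl[C:2]1=[CH:6][C@@H:4]2[CH:8]=[CH:10][C@H:3]1[CH2:11][CH2:1]2>>Cl[c:2]1[cH:6][cH:4][cH:8][cH:10][cH:3]1.[CH2:11]=[CH2:1]`?

A chlorine atom sits on C2, and it is the one substituent of the reactant `Cl[C:2]1=[CH:6][C@@H:4]2[CH:8]=[CH:10][C@H:3]1[CH2:11][CH2:1]2`. C2 is joined to the bridgehead C3 and doubly bonded to C6, which bears one hydrogen and is joined to the other bridgehead, C4. Each of the bridgeheads C3 and C4 bears one hydrogen, and these two carbons are the stereocentres as drawn. Three bridges of two carbons each join C3 to C4: the chlorinated bridge C2-C6, the bridge C10-C8 with one hydrogen on each carbon, and the saturated bridge C11-C1 of two methylene carbons. C2, C6, C4, C8, C10 and C3 make up a six-membered ring of carbon atoms, and C11 and C1 stand outside that ring.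

The step drawn here, read from left to right, is a retro-Diels-Alder loss of an alkene from a bicyclooctadiene to an arene.

Two bonds break: C4-C1 and C3-C11, the two that tie the saturated bridge to the bridgeheads. C11-C1, a single bond in the reactant, rises to a double bond. C4-C6, C4-C8, C2-C3 and C3-C10, all four drawn as single bonds in the reactant, gain double-bond character. C6-C2 and C10-C8, the two drawn double bonds of the reactant, become arene ring bonds. What is new in the product `Cl[c:2]1[cH:6][cH:4][cH:8][cH:10][cH:3]1` is the benzene ring over C2, C3, C10, C8, C4 and C6, with the chlorine on C2 and one hydrogen on each of the five other ring carbons. The former saturated bridge is now `[CH2:11]=[CH2:1]`, with two hydrogens on each of C11 and C1.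

Counted from the reactant at its lowest located minimum; in this class one molecule passes through the saddle point; all at B3LYP-D3(BJ)/def2-SVP, geometries and harmonic frequencies too, as an ideal gas at 298.15 K and 1 atm. Added here are the changes in zero-point energy and thermal enthalpy and the entropy term, which is minus the temperature times the change in entropy. A correction of -3.1 kcal/mol leads from 29.3 kcal/mol in electronic energy to 26.2 kcal/mol in free energy. One molecule keeps its translation and nearly all its rotation: the entropy term alone comes to -0.6 kcal/mol. In the 113 reactions counted for this class the median correction is -3.0 kcal/mol, four in five from -3.4 kcal/mol to -2.7 kcal/mol; here it lies inside that range. For a further reaction of the class: its electronic barrier less 3.0 kcal/mol, margin 0.4 kcal/mol: enough in at least four of five counted reactions. Here: 26.3 kcal/mol with the median correction, 26.2 kcal/mol by the calculation: 0.1 kcal/mol apart, inside the margin.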